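In `C[C@]1(Br)C[C@@H:6]2[C:3](=O)[O:4][C@H:5]1[CH:8]=[CH:2]2`, the reacting atoms lie in a bicyclic framework with two bridgehead carbons, C5 and C6, each bearing one hydrogen. C5 carries the ring oxygen O4 and C6 carries the carbonyl carbon C3, and O4 and C3 are bonded to each other as the lactone bridge. The alkene carbons C2 and C8 form a second bridge, with C2 on C6 and C8 on C5. The third bridge has a methylene on C6 and, on C5, a carbon bearing bromine and a methyl group. The product side holds `O=[C:3]=[O:4]` and `C[C@]1(Br)C[CH:6]=[CH:2][CH:8]=[CH:5]1`. As drawn, from left to right, this step is a retro-Diels-Alder loss of carbon dioxide from the bicyclic adduct of a 2-pyrone and an alkene. Two bonds break, C6-C3 and C5-O4, and no bond joins atoms that were apart in the reactant. O4-C3 rises to a double bond, so C3 ends up in the linear product with both its oxygens doubly bonded. In the carbon framework, C6-C2 rises to a double bond, C8-C5 rises to a double bond and C2-C8 drops to a single bond. The four carbons C6, C2, C8 and C5 make up the diene of a six-membered ring, closed by the methylene and the carbon bearing bromine. C5 and C6 are stereocentres in the drawn reactant and alkene carbons in the product. The two levels differ in how the energy is computed, not in the structures: the geometries are those of B3LYP-D3(BJ)/def2-SVP; by reaction energy is meant the difference between the separate, relaxed molecules of the two sides; all energies are electronic energies in the gas phase. This step's reaction energy is -6.1 kcal/mol at M06-2X/def2-TZVP and -4.3 kcal/mol at ωB97M-V/def2-TZVP: the reaction energy shifts by +1.8 kcal/mol. For this class (384 counted steps), the shift has a median of +1.8 kcal/mol, eight of ten from +1.4 kcal/mol to +2.4 kcal/mol; among those counted, this step lies inside that span. On a further step of the class, add 1.8 kcal/mol to its reaction energy at M06-2X/def2-TZVP to estimate the one at ωB97M-V/def2-TZVP, give or take 0.6 kcal/mol, as far as that span reaches from the median; that margin is on the change of level alone. Worked on this step, -6.1 kcal/mol plus 1.8 kcal/mol makes -4.3 kcal/mol: the value at ωB97M-V/def2-TZVP, to the tenth.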